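Start with the bonds, and read them off the reaction as drawn: `C[C:7](=[CH2:5])[CH-:3][N+:6](c1ccccc1F)=[CH2:1]>>C[C:7]1=[CH:3][N:6](c2ccccc2F)[CH2:1][CH2:5]1`. You have one bond to make, C1-C5, and this new bond closes the ring. As drawn, no bond breaks. In the same step, N6-C1 drops to a single bond, C7-C5 drops to a single bond, and C3-C7 rises to a double bond. Now look at the product: it carries a five-membered ring. The fluorophenyl group stays on N6, and the methyl group stays on C7. As drawn, from left to right, this step is a 1,5-electrocyclisation of a C-vinyl azomethine ylide.

So what is open? How high is the barrier to this closure? And when one saddle point can be quoted as several different numbers, which number do you mean by the barrier? Let us fix a convention before anything else: what follows is electronic energy at ωB97M-V/def2-TZVP on geometries from B3LYP-D3(BJ)/def2-SVP in the gas phase wherever nothing else is named, with each barrier counted from the reactant at its lowest located minimum. On that footing, the calculation gives a barrier of 8.2 kcal/mol at ωB97M-V/def2-TZVP//B3LYP-D3(BJ)/def2-SVP in the gas phase, in electronic energy, above the reactant at its lowest located minimum.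

What happens when you leave the bare electronic energy? With zero-point energy included, you get a barrier of 8.2 kcal/mol at ωB97M-V/def2-TZVP//B3LYP-D3(BJ)/def2-SVP in the gas phase, in electronic energy with zero-point energy, above the reactant at its lowest located minimum.

And enthalpy? Here you find a barrier of 7.6 kcal/mol at ωB97M-V/def2-TZVP//B3LYP-D3(BJ)/def2-SVP in the gas phase, in enthalpy, above the reactant at its lowest located minimum.

Now take free energy, with every vibration treated as harmonic. This time the calculation arrives at a barrier of 9.4 kcal/mol at ωB97M-V/def2-TZVP//B3LYP-D3(BJ)/def2-SVP in the gas phase, in free energy (harmonic, 1 atm), above the reactant at its lowest located minimum.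

What do the soft vibrations do? The treatment of low modes after Grimme gives each vibration an entropy between that of a harmonic oscillator and that of a free rotor, the closer to the rotor the softer the vibration, while zero-point energy and enthalpy stay harmonic. With that treatment you have a barrier of 8.9 kcal/mol at ωB97M-V/def2-TZVP//B3LYP-D3(BJ)/def2-SVP in the gas phase, in free energy (low modes after Grimme, 1 atm), above the reactant at its lowest located minimum.

And the standard state? Change it, and you have a barrier of 8.9 kcal/mol at ωB97M-V/def2-TZVP//B3LYP-D3(BJ)/def2-SVP in the gas phase, in free energy (low modes after Grimme, 1 M), above the reactant at its lowest located minimum.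

Now hold the geometries fixed and change only the level of theory. On the geometries optimised at B3LYP-D3(BJ)/def2-SVP, the saddle point's and those of the minima on both sides, the barrier in electronic energy above the reactant at its lowest located minimum in the gas phase comes to 8.1 kcal/mol at B3LYP-D3(BJ)/def2-SVP, 7.5 kcal/mol at B3LYP/6-31G(d), 9.1 kcal/mol at M06-2X/def2-TZVP, 7.2 kcal/mol at PBE0-D3(BJ)/def2-SVP and 8.2 kcal/mol at ωB97M-V/def2-TZVP.

How does each one stand against the level of the geometries? In electronic energy in the gas phase, the change from B3LYP-D3(BJ)/def2-SVP to M06-2X/def2-TZVP//B3LYP-D3(BJ)/def2-SVP moves the barrier, counted from the reactant at its lowest located minimum, by 1.0 kcal/mol, which counts as about the same. Next, in electronic energy in the gas phase, the change from B3LYP-D3(BJ)/def2-SVP to PBE0-D3(BJ)/def2-SVP//B3LYP-D3(BJ)/def2-SVP moves the barrier, counted from the reactant at its lowest located minimum, by 0.9 kcal/mol, which counts as about the same.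

What about a continuum around the molecule? The barrier, counted from the reactant at its lowest located minimum, moves by 0.3 kcal/mol, which counts as about the same, on the way from the gas phase into the SMD (solvation model based on density) continuum model of toluene, at B3LYP-D3(BJ)/def2-SVP, in electronic energy. Then comes the second continuum. The barrier, counted from the reactant at its lowest located minimum, moves by 0.3 kcal/mol, which counts as about the same, on the way from the gas phase into the SMD (solvation model based on density) continuum model of acetonitrile, at B3LYP-D3(BJ)/def2-SVP, in electronic energy.

Where does the step lead?

The step has a reaction energy of -45.7 kcal/mol at B3LYP-D3(BJ)/def2-SVP in the gas phase, in electronic energy, between the minima at the two ends of the path.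

The step shows a reaction energy of -49.3 kcal/mol at ωB97M-V/def2-TZVP//B3LYP-D3(BJ)/def2-SVP in the gas phase, in electronic energy, between the minima at the two ends of the path.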